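`C1CC1[C:7]#[N+:2][O-:6].C[C:5]#[CH:8]>>C[c:5]1[c:7](C2CC2)[n:2][o:6][cH:8]1`

`C1CC1[C:7]#[N+:2][O-:6].CO[C:5]#[CH:8]>>CO[c:5]1[c:7](C2CC2)[n:2][o:6][cH:8]1`

Taken from left to right as drawn, the one reaction is a 1,3-dipolar cycloaddition of a nitrile oxide to an alkyne and so is the other.

The single change between the two reactions is the group on C5: a methyl group in the methyl member, a methoxy group in the methoxy member. The left-hand side of each reaction holds two molecules. One is the same nitrile oxide in both members, with a cyclopropyl ring on C7, a triple bond C7-N2, a formal positive charge on N2 and a formal negative charge on O6. The other is a terminal alkyne, with a triple bond C5-C8 and a hydrogen on C8. The right-hand side holds one molecule, a five-membered ring of the atoms C5, C7, N2, O6 and C8, and its formal charges are gone. In both members two new bonds appear on the right-hand side, C7-C5 and O6-C8. C7-N2 drops to a double bond, and C5-C8 drops to a double bond. The changed group stands directly on C5, an atom whose bonds change, on both sides. On the left-hand side C5 is the inner alkyne carbon; on the right-hand side it is a ring atom bonded to C7 and C8. The methyl member's group is attached through its carbon, the methoxy member's through its oxygen.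

The four reaction energies are electronic energies, computed at B3LYP-D3(BJ)/def2-SVP; a difference of 1.0 kcal/mol or less is too close to call; above that, the lower reaction energy is the more negative or less positive one; either member's reaction energy is a difference between the separate, relaxed molecules of the two sides: right-hand side less left-hand side; the four numbers rest on the structures optimised in the gas phase.

The methyl member's reaction energy in the gas phase amounts to -79.6 kcal/mol, the methoxy member's to -85.1 kcal/mol: the methoxy member is lower in reaction energy by 5.5 kcal/mol.

Taken in a conductor-like polarizable continuum model of acetonitrile, the reaction energy is -76.9 kcal/mol in the methyl member's case and -82.3 kcal/mol in the methoxy member's; the difference comes to 5.4 kcal/mol, and the lower value belongs to the methoxy member.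

The difference, the methoxy member's reaction energy less the methyl member's, is what a formal exchange would cost or give: the methoxy member's reaction forwards together with the methyl member's backwards.

From the gas phase to the conductor-like model of acetonitrile, +2.7 kcal/mol is the shift of the methyl member's reaction energy and +2.8 kcal/mol that of the methoxy member's; that takes the difference from -5.5 kcal/mol to -5.4 kcal/mol: a change of 0.1 kcal/mol.

The count for this class covers 101 pairs built from 82 reactions: the median shift of a reaction energy is 2.1 kcal/mol in size, the median change of a difference 0.4 kcal/mol; eight in ten differences change by 0.9 kcal/mol or less; a lower member is named in the gas phase in 61 pairs; in the conductor-like model of acetonitrile that member stays lower in 55, gives way in none, and the call is too close in 6; this pair is part of that count.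

For a pair of the class that was not counted, take the difference as it stands in the gas phase and use that value in the conductor-like model of acetonitrile: eight pairs out of ten stay within 0.9 kcal/mol; the ranking is kept in 55 of 61 ranked pairs; one reaction energy alone shifts by 2.1 kcal/mol in the median, at least double the 0.4 kcal/mol of a difference; the 0.9 kcal/mol reflects how the differences scatter, not how accurate the continuum model is.

Carried over unchanged, this pair's difference would be off by 0.1 kcal/mol, within the 0.9 kcal/mol allowed; in the gas phase as in the conductor-like model of acetonitrile, the lower reaction energy belongs to the methoxy member.

How often such an estimate holds was counted on some computed cases of the class; for further cases it may hold less often.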